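`C[N:9]([CH2:4][CH:2]=[CH2:3])[C:1](C1OCCO1)=[CH2:8]`

Let us put the bond changes on the board. C8-C3 forms and N9-C4 breaks. Between them the drawn structures show C1-N9 rising to a double bond, C4-C2 rising to a double bond, C8-C1 dropping to a single bond and C2-C3 dropping to a single bond. The reactant is `C[N:9]([CH2:4][CH:2]=[CH2:3])[C:1](C1OCCO1)=[CH2:8]`: N9 carries a methyl group, the allyl chain through C4, and C1, which bears the dioxolane ring and the methylene end C8. The product is `C/[N:9]=[C:1](\C1OCCO1)[CH2:8][CH2:3][CH:2]=[CH2:4]`, where the allyl group now hangs on C8 through C3 and N9 is an imine nitrogen. At the saddle point the reacting atoms form a ring of six atoms, and the optimised structure has it as a boat.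

We have geometries for the saddle point and for the minima on both sides, optimised at B3LYP-D3(BJ)/def2-SVP; the other levels are single points on them. How high is the climb, and how does the number differ from level to level? We fix the convention: barriers are counted from the reactant at its lowest located minimum; unless something else is named they are given in electronic energy, in the gas phase, at B3LYP-D3(BJ)/def2-SVP.

At the geometry's own level we write down a 37.0 kcal/mol barrier in electronic energy above the reactant at its lowest located minimum at B3LYP-D3(BJ)/def2-SVP in the gas phase. For the two sides of the step the calculation finds a reaction energy in electronic energy between the separate, relaxed molecules of the two sides at B3LYP-D3(BJ)/def2-SVP in the gas phase that comes to -5.6 kcal/mol.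

What does the next level on our board say? There we have a 37.5 kcal/mol barrier in electronic energy above the reactant at its lowest located minimum at B3LYP/6-31G(d)//B3LYP-D3(BJ)/def2-SVP in the gas phase. Set against the starting level, in electronic energy in the gas phase, the change from B3LYP-D3(BJ)/def2-SVP to B3LYP/6-31G(d)//B3LYP-D3(BJ)/def2-SVP moves the barrier, counted from the reactant at its lowest located minimum, by 0.5 kcal/mol, which counts as about the same. Beside it stands a reaction energy in electronic energy between the separate, relaxed molecules of the two sides at B3LYP/6-31G(d)//B3LYP-D3(BJ)/def2-SVP in the gas phase that comes to -8.2 kcal/mol.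

Now the remaining one, with another functional and another basis set. The computed result is a 42.7 kcal/mol barrier in electronic energy above the reactant at its lowest located minimum at ωB97M-V/def2-TZVP//B3LYP-D3(BJ)/def2-SVP in the gas phase. The two sides come with a reaction energy in electronic energy between the separate, relaxed molecules of the two sides at ωB97M-V/def2-TZVP//B3LYP-D3(BJ)/def2-SVP in the gas phase that comes to -6.1 kcal/mol. For the barrier, in electronic energy in the gas phase, the change from B3LYP-D3(BJ)/def2-SVP to ωB97M-V/def2-TZVP//B3LYP-D3(BJ)/def2-SVP raises the barrier, counted from the reactant at its lowest located minimum, by 5.6 kcal/mol.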